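Start with the drawn molecules. In `FC(F)(F)[C:5]#[N+:4][O-:3]` the carbon C5 carries a trifluoromethyl group and is joined to N4, which bears the formal positive charge, and O3 beyond it bears the negative one. In `CC[C:7](C)=[CH2:1]` the methylene carbon C1 has only hydrogens, while C7 holds a methyl and an ethyl group.

Which bonds must change to reach `CC[C@@:7]1(C)[O:3][N:4]=[C:5](C(F)(F)F)[CH2:1]1`? C5-C1 forms and O3-C7 forms. C5-N4 drops to a double bond and C1-C7 drops to a single bond. The reacting atoms at the saddle point make a ring of five atoms.

How high should the climb be? The forecaster reasoned that the trifluoromethyl group would make the dipole a stronger electrophile. It reasoned that the alkyl-substituted alkene should donate into it, and that this pairing should keep the barrier below that of an unactivated pair. The forecaster thought that the two alkyl groups on C7 would add some cost.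

What should the step release? The forecaster argued that two pi bonds would be traded for two sigma bonds in an unstressed ring. It expected a strongly exothermic step that the trifluoromethyl group would hardly alter.

A convention is needed for the energies: what follows is electronic energy at ωB97M-V/def2-TZVP on geometries from B3LYP-D3(BJ)/def2-SVP in the gas phase wherever nothing else is named, with each barrier counted from the separated molecules. For this saddle point the calculation finds a barrier in electronic energy above the separated molecules at ωB97M-V/def2-TZVP//B3LYP-D3(BJ)/def2-SVP in the gas phase that comes to 10.2 kcal/mol. The blind forecast of 12.0 kcal/mol for the barrier in electronic energy above the separated molecules at ωB97M-V/def2-TZVP//B3LYP-D3(BJ)/def2-SVP in the gas phase came out 1.8 kcal/mol too high, which counts as a hit.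

Across the whole step the computed result is a reaction energy in electronic energy between the separate, relaxed molecules of the two sides at ωB97M-V/def2-TZVP//B3LYP-D3(BJ)/def2-SVP in the gas phase that comes to -60.6 kcal/mol. On this quantity, the blind forecast of -42.0 kcal/mol for the reaction energy in electronic energy between the separate, relaxed molecules of the two sides at ωB97M-V/def2-TZVP//B3LYP-D3(BJ)/def2-SVP in the gas phase came out 18.6 kcal/mol too high.

From where else can the climb be counted? The two partners form a complex on their way to the saddle point, and from that zero the same saddle point shows a barrier in electronic energy above the complex of the two partners at ωB97M-V/def2-TZVP//B3LYP-D3(BJ)/def2-SVP in the gas phase that comes to 14.1 kcal/mol. At the level of the geometries, counted from the complex of the two partners the barrier in electronic energy at B3LYP-D3(BJ)/def2-SVP in the gas phase is 6.1 kcal/mol higher than counted from the separated molecules. The depth of the complex is no sharp number here: in a double-zeta basis close partners borrow each other's basis functions, and that lowers both the complex and the transition state by a few kcal/mol against the separated molecules.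

What do other levels make of the same geometries? Side by side, on the geometries optimised at B3LYP-D3(BJ)/def2-SVP, the saddle point's and those of the minima on both sides, the barrier in electronic energy above the separated molecules in the gas phase comes to 5.2 kcal/mol at B3LYP-D3(BJ)/def2-SVP, 9.8 kcal/mol at B3LYP/6-31G(d), 7.6 kcal/mol at B3LYP-D3(BJ)/def2-TZVP, 8.8 kcal/mol at ωB97X-D/def2-SVP and 10.2 kcal/mol at ωB97M-V/def2-TZVP. The shifts can be named one at a time. With the triple-zeta basis, set against B3LYP-D3(BJ)/def2-SVP, B3LYP-D3(BJ)/def2-TZVP//B3LYP-D3(BJ)/def2-SVP raises the barrier, counted from the separated molecules, by 2.4 kcal/mol, both in electronic energy in the gas phase. For the range-separated functional, set against B3LYP-D3(BJ)/def2-SVP, ωB97X-D/def2-SVP//B3LYP-D3(BJ)/def2-SVP raises the barrier, counted from the separated molecules, by 3.6 kcal/mol, both in electronic energy in the gas phase. For the remaining level, set against B3LYP-D3(BJ)/def2-SVP, B3LYP/6-31G(d)//B3LYP-D3(BJ)/def2-SVP raises the barrier, counted from the separated molecules, by 4.6 kcal/mol, both in electronic energy in the gas phase.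

What does a surrounding medium do? For toluene, going from the gas phase to a conductor-like polarizable continuum model of toluene at B3LYP-D3(BJ)/def2-SVP, in electronic energy, moves the barrier, counted from the separated molecules, by 0.4 kcal/mol, which counts as about the same, and going from the gas phase to the SMD (solvation model based on density) continuum model of toluene at B3LYP-D3(BJ)/def2-SVP, in electronic energy, moves the barrier, counted from the separated molecules, by 0.9 kcal/mol, which counts as about the same. For acetonitrile, going from the gas phase to a conductor-like polarizable continuum model of acetonitrile at B3LYP-D3(BJ)/def2-SVP, in electronic energy, moves the barrier, counted from the separated molecules, by 0.7 kcal/mol, which counts as about the same, and going from the gas phase to the SMD (solvation model based on density) continuum model of acetonitrile at B3LYP-D3(BJ)/def2-SVP, in electronic energy, moves the barrier, counted from the separated molecules, by 0.7 kcal/mol, which counts as about the same.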